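The question is which bonds change in the step `C/[N:5]=[C:1](CC#N)/[CH:9]=[C:3](/C)[O:6][C:8](C)=O>>C[N:5](/[C:1](CC#N)=[CH:9]\[C:3](C)=[O:6])[C:8](C)=O`, and how high the barrier of that step stands in the calculation.

Start with the groups on the reacting atoms. N5 is an imine nitrogen: it bears a methyl group and is double-bonded to C1. C1 bears a cyanomethyl group and is single-bonded to C9. C9 carries one hydrogen and is double-bonded to C3. C3 bears a methyl group and is single-bonded to O6. O6 is the single-bonded oxygen of an ester group whose carbonyl carbon is C8, and C8 also carries a methyl group and a carbonyl oxygen, so an acetyl group sits on O6.

Three carbons, C1, C9 and C3, therefore lie between N5 and O6, and the bonds from N5 to O6 run double, single, double, single. The right-hand side of the reaction shows the same skeleton with the acetyl group on N5, which now bears the methyl group, the acetyl group and C1. So N5-C8 forms and O6-C8 breaks. The other four bonds change order: N5-C1 drops to a single bond, C1-C9 rises to a double bond, C9-C3 drops to a single bond and C3-O6 rises to a double bond. In the product the bonds from N5 to O6 thus run single, double, single, double, and O6 is a ketone oxygen on C3. The cyanomethyl group, the three methyl groups and the hydrogen on C9 stay where they are drawn. Reactant and product are isomers.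

No structure was relaxed in a solvent: each number there rests on single points at the gas-phase geometries and is set against the gas phase; energies are electronic, at B3LYP-D3(BJ)/def2-SVP, the barrier counted from the minimum at the reactant end of the path; 0.5 kcal/mol or less counts as about the same. The shift of C8 from O6 to N5 comes out with a barrier of 3.7 kcal/mol in the gas phase. At C8, the single bond to O6 gives way to a new bond to N5. For acetonitrile, the conductor-like model lowers the barrier by 1.2 kcal/mol; SMD lowers it by 1.1 kcal/mol. For toluene, the conductor-like model lowers the barrier by 0.6 kcal/mol; SMD lowers it by 0.5 kcal/mol: the second counts as about the same as in the gas phase. Of the two solvents in the conductor-like model, acetonitrile gives the lower barrier, by 0.6 kcal/mol. Charges are IAO charges. The labelled atoms are the imine nitrogen N5, the chain carbons C1, C9 and C3, the oxygen O6 and the acetyl carbon C8, and the bonds that change at them are N5-C8, O6-C8, N5-C1, C1-C9, C9-C3 and C3-O6. Signs aside, the labelled atoms bear about as much charge at the transition state as at the reactant end of the path. In every 100 steps computed alike whose labelled atoms bear about as much charge, signs aside, at the transition state, acetonitrile in the conductor-like model lowers the barrier in 51, raises it in 16 and leaves it about the same in 33: this step belongs to the 51 with the lower barrier; in SMD acetonitrile lowers this step's barrier.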